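Start with the drawn structures: `c1cccc(c1)CNC(=O)C1(C(NO)=O)C[CH2:5]1.c1ccc2c(c1)C([N:9](C2=O)[O:3])=O>>c1ccc(cc1)CNC(=O)[C@]1(C[CH:5]1)C(NO)=O.c12c(C(=O)[N:9]([OH:3])C2=O)cccc1`. As drawn, the step is a hydrogen atom transfer to the phthalimide N-oxyl radical. In the substrate, C5 is a member of the three-membered ring and carries H5, and its neighbour in the ring bears both carbonyl side groups. In the phthalimide oxyl, O3 sits on N9 and carries no hydrogen. On the right, the former H5 sits on O3. C5-H5 breaks and H5-O3 forms.

The forecaster saw the drawings, the changing bonds, the method and what was asked, but no number. The forecaster reasoned that C5-H5 would be unusually strong because the exocyclic orbitals of a three-membered ring should have high s character. It expected the radical at C5 to sit in a bent sigma orbital with almost no delocalisation. It reasoned that the neighbouring ring carbon could offer no help by conjugation. It thought the electron-withdrawing pull of the carbonyl groups would slightly disfavour an electrophilic oxygen radical. The forecaster judged that the new H5-O3 bond would be rather weak, so the step should be clearly uphill. It reasoned that the barrier should stand above the reaction energy. It expected weak contacts between the partners to be lost at the transition state, which would add a little more. The forecaster reasoned that an uphill step should have a late, product-like transition state. It expected C5-H5 to be substantially stretched there. It expected H5-O3 to be fairly short there but longer than a finished bond.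

Now the energies: the scale is gas-phase electronic energy, from the partners' complex. Energies and geometries were taken from OrbMol v2 (a neural network potential). The potential stands in for ωB97M-V/def2-TZVPD. The electronic energies were corrected by a small network taught on related steps at the potential's target DFT level. For the overall step the computation shows a 21.0 kcal/mol reaction energy, between the two end minima, with the products together as one complex. This step carries a 35.8 kcal/mol barrier. The blind forecast of 25.0 kcal/mol for the barrier lay 10.8 kcal/mol too low. A single arrangement and conformer of the partners was followed, and a lower one is not ruled out.

On to the geometry. The oxyl's own bond comes out as N9-O3 at 1.25 Å in the path's first minimum, N9-O3 at 1.33 Å at the transition state and N9-O3 at 1.36 Å at the path's product end. For the breaking bond, the optimised structures have C5-H5 at 1.08 Å at the path's reactant end and C5-H5 at 1.45 Å in the transition structure. The guess of 1.35 Å for C5-H5 was 0.10 Å too short. The forming bond shows H5-O3 at 0.99 Å in the path's last minimum and H5-O3 at 1.10 Å at the saddle point. The forecast of 1.17 Å for H5-O3 came out 0.07 Å too long. The electronic energies hold no zero-point energy, and a hydrogen moves in this step. The drawing leaves out a hydrogen bond from the former H5 to a carbonyl oxygen (three bonds from C5), present at the end. Not drawn is a hydrogen bond at the end, from a hydrogen on nitrogen that stays on its atom to a carbonyl oxygen (two bonds from N9).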